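In `C=C/[CH:9]=[CH:6]\[CH:1]=[C:3](\OC)[CH2:8]CC>>C=C[CH2:9]/[CH:6]=[CH:1]\[C:3](OC)=[CH:8]\CC`, C8 carries H8 and an ethyl group, its neighbour C3 carries a methoxy group, and C9 carries a vinyl group. The chain between the two ends runs from C8 through C3, C1 and C6 to C9.

As drawn, from left to right, this step is a [1,5]-sigmatropic hydrogen shift.

Which bonds change in the drawing? H8-C8 breaks and H8-C9 forms. C8-C3 rises to a double bond, and so does C1-C6. C3-C1 drops to a single bond, and so does C6-C9.

How high should the climb be? The forecaster reasoned that the barrier would come from a carbon-hydrogen bond being partly broken while the new one was only partly formed. The methoxy group on C3 should donate electron density into the developing pentadienyl system and should lower the barrier somewhat. The ethyl group on C8 would give weak stabilisation.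

And the energy of the whole step? The forecaster pictured the reactant as a conjugated triene that included the vinyl group. It reasoned that the product would keep only a conjugated diene bearing the methoxy group. The vinyl group would stand isolated on C9. Losing that one conjugative interaction should cost energy and should make the step uphill.

Now the height itself. For this, energies are given in electronic energy at ωB97M-V/def2-TZVP//B3LYP-D3(BJ)/def2-SVP in the gas phase, unless something else is named, and a barrier is counted from the reactant at its lowest located minimum. The calculation arrives at a barrier in electronic energy above the reactant at its lowest located minimum at ωB97M-V/def2-TZVP//B3LYP-D3(BJ)/def2-SVP in the gas phase that comes to 45.4 kcal/mol. The blind forecast of 33.0 kcal/mol for the barrier in electronic energy above the reactant at its lowest located minimum at ωB97M-V/def2-TZVP//B3LYP-D3(BJ)/def2-SVP in the gas phase came out 12.4 kcal/mol too low.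

From where else can the count start? The path itself offers another starting point, with a barrier in electronic energy above the minimum at the reactant end of the path at ωB97M-V/def2-TZVP//B3LYP-D3(BJ)/def2-SVP in the gas phase that comes to 38.7 kcal/mol.

Does the number depend on the method? Keeping the structures of the saddle point and of the minima on both sides as B3LYP-D3(BJ)/def2-SVP gave them, the barrier in electronic energy above the reactant at its lowest located minimum in the gas phase is 43.1 kcal/mol at B3LYP-D3(BJ)/def2-SVP, 46.5 kcal/mol at B3LYP/6-31G(d), 45.5 kcal/mol at M06-2X/6-31G(d), 45.3 kcal/mol at ωB97X-D/6-311+G(d,p) and 45.4 kcal/mol at ωB97M-V/def2-TZVP. The shifts come one by one. Set against B3LYP-D3(BJ)/def2-SVP, B3LYP/6-31G(d)//B3LYP-D3(BJ)/def2-SVP raises the barrier, counted from the reactant at its lowest located minimum, by 3.4 kcal/mol, both in electronic energy in the gas phase. Next, set against B3LYP-D3(BJ)/def2-SVP, M06-2X/6-31G(d)//B3LYP-D3(BJ)/def2-SVP raises the barrier, counted from the reactant at its lowest located minimum, by 2.4 kcal/mol, both in electronic energy in the gas phase. Then, set against B3LYP-D3(BJ)/def2-SVP, ωB97X-D/6-311+G(d,p)//B3LYP-D3(BJ)/def2-SVP raises the barrier, counted from the reactant at its lowest located minimum, by 2.2 kcal/mol, both in electronic energy in the gas phase.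

What does a surrounding medium do? Going from the gas phase to a conductor-like polarizable continuum model of acetonitrile at B3LYP-D3(BJ)/def2-SVP, in electronic energy, moves the barrier, counted from the reactant at its lowest located minimum, by 0.9 kcal/mol, which counts as about the same. Next, going from the gas phase to the SMD (solvation model based on density) continuum model of acetonitrile at B3LYP-D3(BJ)/def2-SVP, in electronic energy, raises the barrier, counted from the reactant at its lowest located minimum, by 1.1 kcal/mol. For the other solvent, going from the gas phase to a conductor-like polarizable continuum model of toluene at B3LYP-D3(BJ)/def2-SVP, in electronic energy, moves the barrier, counted from the reactant at its lowest located minimum, by 0.5 kcal/mol, which counts as about the same. The remaining model completes the set: going from the gas phase to the SMD (solvation model based on density) continuum model of toluene at B3LYP-D3(BJ)/def2-SVP, in electronic energy, moves the barrier, counted from the reactant at its lowest located minimum, by 0.5 kcal/mol, which counts as about the same.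

Where does the step lead? The path ends with a 2.5 kcal/mol reaction energy in electronic energy between the minima at the two ends of the path at ωB97M-V/def2-TZVP//B3LYP-D3(BJ)/def2-SVP in the gas phase. The geometry's method gives a 4.7 kcal/mol reaction energy in electronic energy between the minima at the two ends of the path at B3LYP-D3(BJ)/def2-SVP in the gas phase. The relaxed molecules show a 9.3 kcal/mol reaction energy in electronic energy between the separate, relaxed molecules of the two sides at ωB97M-V/def2-TZVP//B3LYP-D3(BJ)/def2-SVP in the gas phase. The blind forecast of 3.0 kcal/mol for the reaction energy in electronic energy between the separate, relaxed molecules of the two sides at ωB97M-V/def2-TZVP//B3LYP-D3(BJ)/def2-SVP in the gas phase came out 6.3 kcal/mol too low.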